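In `C[C:11]1=[C:5](C(F)(F)F)[C@H:3]2[CH:7]=[CH:1][C@@H:2]1[C:10](=O)[O:4]2>>O=[C:10]=[O:4].C[c:11]1[cH:2][cH:1][cH:7][cH:3][c:5]1C(F)(F)F`, C2-C10 and C3-O4 break in the same step, and no new bond forms between atoms that were unbonded in the reactant. The reactant is a lactone in which C2 and C3 are joined by three links. In the first link, C11 stands on C2 and C5 stands on C3, with a double bond between C11 and C5. In the second, C1 stands on C2 and C7 stands on C3, with a double bond between C1 and C7. The third is the ester unit, with C10 on C2 and O4 on C3. C11 bears a methyl group, C5 bears a trifluoromethyl group, and C10 bears the carbonyl oxygen. C1, C2, C3 and C7 each bear one hydrogen. C10 and O4 leave with the carbonyl oxygen as carbon dioxide, in which O4-C10 rises to a double bond. The other product has a new benzene ring made up of C2, C1, C7, C3, C5 and C11, in which C2 and C3 each bear one hydrogen and no other substituent. We have computed 47 reactions of this reaction's class ourselves and counted them into a card (a summary in numbers, counted over reactions of one class); as drawn, each of them is a retro-Diels-Alder loss of carbon dioxide from the bicyclic adduct of a 2-pyrone and an alkyne; all of them start from the adduct of 2-pyrone, or a 2-pyrone with one group at position 3, 4, 5 or 6, and a disubstituted alkyne; they have 11 to 15 non-hydrogen atoms in all. Electronic energies throughout, at ωB97M-V/def2-TZVP//B3LYP-D3(BJ)/def2-SVP in the gas phase; barriers are measured from the minimum at the reactant end of the path. On the card the middle eight tenths of the barriers run from 16.9 kcal/mol to 21.3 kcal/mol, around a median of 19.2 kcal/mol. How far the median of the others carries as an estimate, the members show: left out in turn and given it, they are missed by 1.9 kcal/mol on the mean; for 68% of them it lies within two kcal/mol. For this reaction, left out of the count, the card says 19.2 kcal/mol. Calculated, this reaction's barrier is 19.4 kcal/mol. Held against the range that eight in ten of the card's barriers fill, this barrier lies inside it. The estimate came out 0.2 kcal/mol too low, a miss smaller than the card's mean error of 1.9 kcal/mol. At the saddle point, C2-C10 spans 1.67 Å to 1.81 Å over the card's middle eight tenths, is estimated at 1.73 Å and calculated at 1.75 Å; C3-O4 spans 1.88 Å to 1.96 Å over the card's middle eight tenths, is estimated at 1.93 Å and calculated at 1.92 Å.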